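Both paths start from the same pair of molecules, `C/[N:6]=[N+:2](\C)[N-:5]C(=O)CC#N` and `N#CC[C:9]#[CH:1]`, and both end in a drawn ring of five atoms. One molecule holds an open chain of three nitrogen atoms. N6 carries a methyl group and is doubly bonded to N2; N2 carries another methyl group and the formal positive charge; N5 carries the formal negative charge and the cyanoacetyl group. The ends of this chain are N6 and N5. The other molecule is a terminal alkyne, in which C1 carries the hydrogen atom and C9 carries the cyanomethyl group. Each path is one reaction step, and in each the two ends of the chain bond to the two alkyne carbons. Some changes are common to both: N6-N2 drops to a single bond, C1-C9 drops to a double bond, and the formal charges of the chain are gone in the drawn ring.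

The fork lies in the orientation of the alkyne. On path 1, N6-C1 forms and N5-C9 forms: `C/[N:6]=[N+:2](\C)[N-:5]C(=O)CC#N.N#CC[C:9]#[CH:1]>>C[N:6]1[N:2](C)[N:5](C(=O)CC#N)[C:9](CC#N)=[CH:1]1`. On path 2 the partners are swapped, and N6-C9 forms and N5-C1 forms: `C/[N:6]=[N+:2](\C)[N-:5]C(=O)CC#N.N#CC[C:9]#[CH:1]>>C[N:6]1[N:2](C)[N:5](C(=O)CC#N)[CH:1]=[C:9]1CC#N`. The two products differ in where the cyanomethyl group stands, on the ring carbon bonded to N5 in `C[N:6]1[CH:1]=[C:9](CC#N)[N:5](C(=O)CC#N)[N:2]1C` and on the ring carbon bonded to N6 in `CN1C(CC#N)=CN(C(=O)CC#N)N1C`. Two questions are open. How far have the new bonds come at each transition state? How high is each barrier, and how large is the gap between them?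

At each transition state the reacting atoms form a ring of five atoms. Progress along a new bond is read from its change in bond order, and bond orders are Wiberg bond orders in the IAO basis, at B3LYP-D3(BJ)/def2-SVP. In the structure that joins the terminal carbon to N6, N6-C1 has made 34% of its change in bond order at the transition state of path 1, and N5-C9 has made 29% of its change in bond order. In the structure that joins the terminal carbon to N5, N6-C9 has made 31% of its change in bond order at the transition state of path 2, and N5-C1 has made 34% of its change in bond order. Within this structure, at the transition state of path 2, N5-C1 and N6-C9 are about equally far along. For the position along the reaction coordinate, the transition state is early in both paths.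

The height of the two barriers is the next question, and energies are given in electronic energy at ωB97M-V/def2-TZVP//B3LYP-D3(BJ)/def2-SVP in the gas phase, unless something else is named, and a barrier is counted from the separated molecules. Set side by side, from path 2 to path 1 the barrier in electronic energy above the separated molecules at ωB97M-V/def2-TZVP//B3LYP-D3(BJ)/def2-SVP in the gas phase goes down by 2.0 kcal/mol, from 10.2 kcal/mol to 8.2 kcal/mol. Path 1 is favoured over path 2, of the paths computed.

Does the gap come with a difference in how far the new bonds have come? In the calculation, the two paths are about the same in the mean share of their change in bond order that the two forming bonds have made and the synchronicity, all at the transition state.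

The two ring products remain to be compared. The ring `CN1C=C(CC#N)N(C(=O)CC#N)N1C` comes with a reaction energy of -64.3 kcal/mol in electronic energy between the separate, relaxed molecules of the two sides at ωB97M-V/def2-TZVP//B3LYP-D3(BJ)/def2-SVP in the gas phase on path 1. The ring `CN1C(CC#N)=CN(C(=O)CC#N)N1C` comes with a reaction energy of -63.3 kcal/mol in electronic energy between the separate, relaxed molecules of the two sides at ωB97M-V/def2-TZVP//B3LYP-D3(BJ)/def2-SVP in the gas phase on path 2. Another pair of barriers stands beside these, and the barrier in electronic energy above the separated molecules at B3LYP-D3(BJ)/def2-SVP in the gas phase on path 2, 4.5 kcal/mol, is higher than that on path 1, 2.0 kcal/mol.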